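Look first at what the reacting atoms carry in `CC(=O)Oc1ccc([C:1]#[N+:7][S-:5])cc1.Cl[C:4]#[CH:2]>>CC(=O)Oc1ccc(-[c:1]2[n:7][s:5][cH:2][c:4]2Cl)cc1`. As drawn, from left to right, this step is a 1,3-dipolar cycloaddition of a nitrile sulfide to an alkyne.

What do you have on the left? One molecule is the nitrile sulfide, a chain of C1, N7 and S5. C1-N7 is drawn as a triple bond, with a formal positive charge on N7 and a formal negative charge on S5. C1 carries a benzene ring, and at the para position of that ring stands an acetate ester group, attached through its single-bonded oxygen. The other molecule is chloroacetylene: C4 carries chlorine, C2 carries hydrogen, and C4-C2 is a triple bond.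

And on the right? You find one neutral molecule with no formal charges, an isothiazole. Its ring has five atoms. Which bonds are new? C1-C4 forms, joining the carbon with the benzene ring to the carbon with chlorine. S5-C2 forms, joining sulfur to the carbon with hydrogen. Which bonds are gone? Both triple bonds of the left side are gone as triple bonds, and the atoms of each pair stay neighbours in the new ring. Where does the chlorine end up? It stands on C4, directly beside C1, the ring carbon that holds the benzene ring.

Electronic energies in the gas phase are used throughout; reaction energies are differences between the separate, relaxed molecules of the two sides; the geometries come from B3LYP-D3(BJ)/def2-SVP and stay the same at both levels. From B3LYP-D3(BJ)/def2-SVP to B3LYP-D3(BJ)/def2-TZVP this step's reaction energy goes from -83.5 kcal/mol to -81.4 kcal/mol: a shift of +2.1 kcal/mol. Among the 396 steps counted for this class, the shift has a median of +3.0 kcal/mol, eight of ten from +1.8 kcal/mol to +4.3 kcal/mol; this step, one of those counted, lies inside that span. As to a further step of the class, the estimate of the reaction energy at B3LYP-D3(BJ)/def2-TZVP is the value at B3LYP-D3(BJ)/def2-SVP plus 3.0 kcal/mol; 1.3 kcal/mol is the margin, as far as that span reaches from the median; such a margin covers the move from one level to the other and says nothing of the error left at the second. On this step: -83.5 kcal/mol plus 3.0 kcal/mol gives -80.5 kcal/mol; the value computed at B3LYP-D3(BJ)/def2-TZVP is -81.4 kcal/mol; the two values lie 0.9 kcal/mol apart, inside the margin. This step's reaction energy is better taken from ωB97M-V/def2-TZVP, which on the same geometries gives -90.8 kcal/mol.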